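`Br[C:3]([CH:6]=[CH2:2])=[CH2:7].c1cc(C[CH:1]=[O:5])ccn1`

Let us start with the ring of six reacting atoms at the saddle point, C2, C6, C3, C7, O5 and C1, and put the step on the board: `Br[C:3]([CH:6]=[CH2:2])=[CH2:7].c1cc(C[CH:1]=[O:5])ccn1>>Br[C:3]1=[CH:6][CH2:2][C@H:1](Cc2ccncc2)[O:5][CH2:7]1`.

Reading the drawing from the left, we have C2 and C7 as the two methylene ends of `[CH2:2]=[CH:6][C:3](=[CH2:7])Br`, with the bromine on C3, the carbon that carries C7. The second molecule, `[O:5]=[CH:1]Cc1ccncc1`, brings its carbonyl carbon C1 and carbonyl oxygen O5, and a methylene group links C1 to a pyridine ring. Two bonds form: C2-C1 joins one methylene end to the carbonyl carbon, and C7-O5 joins the other methylene end to the oxygen. C6-C3 rises to a double bond. C2-C6, C3-C7 and C1-O5 each drop to a single bond. The product `Br[C:3]1=[CH:6][CH2:2][C@H:1](Cc2ccncc2)[O:5][CH2:7]1` is a ring of six atoms as drawn, holding O5 and keeping the bromine on C3.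

As drawn, from left to right, this step is a hetero-Diels-Alder reaction of a diene with a heterodienophile.

We have the saddle point and the minima on both sides from an optimisation at B3LYP-D3(BJ)/def2-SVP, and every other level on our board is a single point on those structures. That leaves three questions open. How high is the barrier at the level of the optimisation? What do the other levels give for this same saddle point? And how far does each of them stand from that first number?

One convention comes ahead of any energy: the level is B3LYP-D3(BJ)/def2-SVP in the gas phase, the energies are given in electronic energy and a barrier is counted from the separated molecules, unless something else is named. This step's numbers are for its exo transition state, which lies above the endo one.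

For the saddle point itself, the calculation gives a barrier of 19.4 kcal/mol at B3LYP-D3(BJ)/def2-SVP in the gas phase, in electronic energy, above the separated molecules. Now the single points, one functional after another and one basis set after another. We begin with a barrier of 28.5 kcal/mol at B3LYP/def2-SVP//B3LYP-D3(BJ)/def2-SVP in the gas phase, in electronic energy, above the separated molecules. Beside it we write a barrier of 26.8 kcal/mol at B3LYP/6-31G(d)//B3LYP-D3(BJ)/def2-SVP in the gas phase, in electronic energy, above the separated molecules. The next line holds a barrier of 23.2 kcal/mol at B3LYP-D3(BJ)/def2-TZVP//B3LYP-D3(BJ)/def2-SVP in the gas phase, in electronic energy, above the separated molecules. Another functional brings a barrier of 17.7 kcal/mol at PBE0-D3(BJ)/def2-SVP//B3LYP-D3(BJ)/def2-SVP in the gas phase, in electronic energy, above the separated molecules. Our column closes with a barrier of 25.4 kcal/mol at ωB97M-V/def2-TZVP//B3LYP-D3(BJ)/def2-SVP in the gas phase, in electronic energy, above the separated molecules.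

What about the far end of the path, the product side? At the level of the optimisation, the computed value is a reaction energy of -29.9 kcal/mol at B3LYP-D3(BJ)/def2-SVP in the gas phase, in electronic energy, between the separate, relaxed molecules of the two sides. The single points, in the same order, start with a reaction energy of -23.2 kcal/mol at B3LYP/def2-SVP//B3LYP-D3(BJ)/def2-SVP in the gas phase, in electronic energy, between the separate, relaxed molecules of the two sides and a reaction energy of -23.6 kcal/mol at B3LYP/6-31G(d)//B3LYP-D3(BJ)/def2-SVP in the gas phase, in electronic energy, between the separate, relaxed molecules of the two sides. Next stand a reaction energy of -22.9 kcal/mol at B3LYP-D3(BJ)/def2-TZVP//B3LYP-D3(BJ)/def2-SVP in the gas phase, in electronic energy, between the separate, relaxed molecules of the two sides and a reaction energy of -38.4 kcal/mol at PBE0-D3(BJ)/def2-SVP//B3LYP-D3(BJ)/def2-SVP in the gas phase, in electronic energy, between the separate, relaxed molecules of the two sides. The column ends with a reaction energy of -30.0 kcal/mol at ωB97M-V/def2-TZVP//B3LYP-D3(BJ)/def2-SVP in the gas phase, in electronic energy, between the separate, relaxed molecules of the two sides.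

Now we set each barrier beside the one at the level of the optimisation, keeping the same order. For the first single point on our list, from B3LYP-D3(BJ)/def2-SVP to B3LYP/def2-SVP//B3LYP-D3(BJ)/def2-SVP the barrier, counted from the separated molecules, rises by 9.1 kcal/mol; both barriers are in electronic energy in the gas phase. On the second line, from B3LYP-D3(BJ)/def2-SVP to B3LYP/6-31G(d)//B3LYP-D3(BJ)/def2-SVP the barrier, counted from the separated molecules, rises by 7.4 kcal/mol; both barriers are in electronic energy in the gas phase. On the third line, from B3LYP-D3(BJ)/def2-SVP to B3LYP-D3(BJ)/def2-TZVP//B3LYP-D3(BJ)/def2-SVP the barrier, counted from the separated molecules, rises by 3.8 kcal/mol; both barriers are in electronic energy in the gas phase. On the fourth line, from B3LYP-D3(BJ)/def2-SVP to PBE0-D3(BJ)/def2-SVP//B3LYP-D3(BJ)/def2-SVP the barrier, counted from the separated molecules, falls by 1.7 kcal/mol; both barriers are in electronic energy in the gas phase. And on the last line, from B3LYP-D3(BJ)/def2-SVP to ωB97M-V/def2-TZVP//B3LYP-D3(BJ)/def2-SVP the barrier, counted from the separated molecules, rises by 6.0 kcal/mol; both barriers are in electronic energy in the gas phase.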